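`CC(=O)[C:2]#[N+:8][O-:6].CN(C)C(=O)[C:3]#[CH:1]`

An acetyl group sits on C2 of the nitrile oxide and a dimethylamide group sits on C3 of the alkyne, and in each case a carbonyl carbon is bonded directly to the reacting carbon: `CC(=O)[C:2]#[N+:8][O-:6].CN(C)C(=O)[C:3]#[CH:1]>>CC(=O)[c:2]1[n:8][o:6][cH:1][c:3]1C(=O)N(C)C`. The step drawn here, read from left to right, is a 1,3-dipolar cycloaddition of a nitrile oxide to an alkyne.

The nitrile oxide, `CC(=O)[C:2]#[N+:8][O-:6]`, offers a chain of three reacting atoms: C2, N8 and O6. C2 is triply bonded to N8, N8 carries a formal positive charge, and O6, bonded to N8, carries a formal negative charge. C2 bears the acetyl group, whose carbonyl carbon carries a methyl group; N8 and O6 bear no substituent beyond the chain itself. The alkyne, `[CH:1]#[C:3]C(=O)N(C)C`, has its triple bond between C3 and C1. C1 is the terminal carbon and bears one hydrogen. C3 bears the amide carbonyl, and the amide nitrogen bears two methyl groups.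

The two ends of the chain, C2 and O6, are the atoms that bond to the alkyne: C2 pairs with C3, the carbon that bears the amide, and O6 pairs with C1, the carbon that bears the hydrogen. Two bonds form, C2-C3 and O6-C1. C3-C1 drops to a double bond, and C2-N8 drops to a double bond. At the saddle point the reacting atoms C2, N8, O6, C1 and C3 form a ring of five atoms.

The product, `CC(=O)[c:2]1[n:8][o:6][cH:1][c:3]1C(=O)N(C)C`, has a new five-membered ring of three carbons, one nitrogen and one oxygen, and both formal charges are gone. Its acetyl group stands on C2, its dimethylamide group on C3, and its hydrogen on C1.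

Counted from the separated molecules: electronic energies, gas phase, geometries from B3LYP-D3(BJ)/def2-SVP throughout. The barrier of this step: 12.2 kcal/mol at M06-2X/def2-TZVP; 9.3 kcal/mol at ωB97M-V/def2-TZVP; the move, -2.9 kcal/mol. For that change the class's median is -2.9 kcal/mol over 111 steps computed alike; eight of ten lie between -3.8 kcal/mol and -1.5 kcal/mol; this step lies inside that span. The barrier at M06-2X/def2-TZVP with the class's median added came within 1.4 kcal/mol of the barrier at ωB97M-V/def2-TZVP in eight of ten or more of these steps: allow for as much on a next step of the class. For this step the sum is 9.3 kcal/mol and the barrier at ωB97M-V/def2-TZVP 9.3 kcal/mol: 0.0 kcal/mol apart, within the allowance; without the median added the miss is 2.9 kcal/mol; this step is one of the 111 steps counted.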